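What has to be known about the two molecules in `[CH:5]#[CH:8].CCC[S:4][OH:3]>>CCC[S@:4]([CH:8]=[CH2:5])=[O:3]`? Partner A is `[CH:5]#[CH:8]`, which bears C5 and C8, and partner B is `CCC[S:4][OH:3]`, which bears H3, O3 and S4. Their frontier orbitals are the place to begin: the calculation puts the HOMO of partner A at -8.0 eV at B3LYP-D3(BJ)/def2-SVP and the LUMO of partner A at 1.0 eV at B3LYP-D3(BJ)/def2-SVP. Partner B has the HOMO of partner B at -6.1 eV at B3LYP-D3(BJ)/def2-SVP and the LUMO of partner B at -0.1 eV at B3LYP-D3(BJ)/def2-SVP. Which way do electrons run between them? The orbitals offer two routes: the gap from the HOMO of partner A to the LUMO of partner B at B3LYP-D3(BJ)/def2-SVP, 7.9 eV, is larger than the gap from the HOMO of partner B to the LUMO of partner A at B3LYP-D3(BJ)/def2-SVP, 7.1 eV. Gaps between isolated molecules leave that question open until the charges at the saddle point are in hand.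

What does the drawing demand? The step drawn here, read from left to right, is a syn addition of a sulfenic acid to an alkyne over five centres, giving the vinyl sulfoxide. Two bonds form, C5-H3 and C8-S4, and one breaks, O3-H3, while C5-C8 drops from the triple bond of the drawing to a double bond and O3-S4 rises from a single to a double bond. Partner A is bare: C5 and C8 each bear one hydrogen and nothing else. On partner B, the propyl chain stands on S4, next to the oxygen that carries H3. Both ends of the triple bond are therefore claimed by atoms of one molecule. How far has each bond moved at the saddle point? Do the two bonds to H3 keep pace with one another?

The reactant end of the path has O3-H3 measuring 0.98 Å at the reactant end of the path, and the optimised saddle point shows lengths of 1.49 Å for C5-H3 and 2.34 Å for C8-S4 and 1.13 Å for O3-H3 at the transition state. At the other end of the path stand C5-H3 measuring 1.10 Å at the product end of the path and C8-S4 measuring 1.81 Å. Lengths alone leave the progress open. The charges are IAO charges and the bond orders are of Wiberg's kind, in the IAO basis, at B3LYP-D3(BJ)/def2-SVP. On that scale, C5-H3 has covered 34% of the way to its product bond order at the transition state, and C8-S4 has covered 46% of the way to its product bond order. O3-H3 has covered 35% of the way to its product bond order. For the hydrogen in transit, at the transition state, O3-H3 and C5-H3 are about equally far along. Where does this place the saddle point between the two ends? On average the three forming and breaking bonds stand at 38% of their change in bond order at the transition state, and the transition state is early. Is anything hidden along the way, such as an intermediate? The path has a single stage.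

Now the question that the orbitals left open: which partner gives electrons? Partner B has given up 0.19 e of charge at the transition state, and partner A has taken up 0.19 e of charge at the transition state. The sulfur is the atom to check, with the reactant end of the path showing S4 with a charge of 0.31 e at the reactant end of the path and the transition state showing S4 with a charge of 0.61 e at the transition state.

What does it cost to reach this shape? Here the level is ωB97M-V/def2-TZVP//B3LYP-D3(BJ)/def2-SVP in the gas phase, energies are told in electronic energy and a barrier is measured from the complex of the two partners, save where something else is named. For the bending of each partner, the electronic distortion energy of partner B at B3LYP-D3(BJ)/def2-SVP in the gas phase, 15.2 kcal/mol, is smaller than that of partner A, 18.1 kcal/mol. Against those costs stands an electronic interaction energy of -25.6 kcal/mol between the two distorted partners at the transition state at B3LYP-D3(BJ)/def2-SVP in the gas phase. How high is the barrier, and how firmly can its height be stated? In the calculation, keeping the structures of the saddle point and of the minima on both sides as B3LYP-D3(BJ)/def2-SVP gave them, the barrier in electronic energy above the complex of the two partners in the gas phase is 14.6 kcal/mol at B3LYP-D3(BJ)/def2-SVP, 14.5 kcal/mol at B3LYP-D3(BJ)/6-31G(d), 18.9 kcal/mol at M06-2X/6-31G(d), 20.7 kcal/mol at ωB97X-D/6-311+G(d,p) and 18.3 kcal/mol at ωB97M-V/def2-TZVP. Where does the step end? The path closes with a -27.3 kcal/mol reaction energy at ωB97M-V/def2-TZVP//B3LYP-D3(BJ)/def2-SVP in the gas phase, in electronic energy, between the minima at the two ends of the path.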